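`[C-:8]#[O+:1].C[N:6](C)[C:5](=O)NN`

Look at C8, C5 and N6: which bonds among them have to be made and broken in `[C-:8]#[O+:1].C[N:6](C)[C:5](=O)NN>>C[N:6](C)[C:8](=[O:1])[C:5](=O)NN`? A carbon-carbon bond forms, a carbon-nitrogen bond forms, a carbon-nitrogen bond breaks and a carbon-oxygen triple bond becomes a double bond: this pattern the step shares with the other members of its class, steps that start from two molecules, all from a public data set, all recomputed at one level. The sorting looks at the changing bonds and at which of them share an atom, at nothing beyond in the molecules; the members hold up to 10 non-hydrogen atoms.

Now to the molecules in front of you. What are they? One is carbon monoxide: C8 and O1 joined by a triple bond, with a formal negative charge on C8 and a formal positive charge on O1. The other is an open chain built round one carbonyl carbon, C5. Three atoms sit on C5: its carbonyl oxygen, the dimethylamino nitrogen N6, and a second nitrogen that bears one hydrogen and is bonded to a terminal amino nitrogen. N6 carries two methyl groups, and its third bond goes to C5.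

What has to happen between these two molecules? C8-C5 forms, N6-C8 forms and N6-C5 breaks. C8-O1 becomes a double bond, and neither C8 nor O1 carries a formal charge in the product as drawn. How many labelled atoms take part? Four: C8, O1, C5 and N6. At the saddle point three of them form a ring, and the remaining one lies outside it. And what is new in the product? Two carbonyl groups now stand side by side, joined by C8-C5: C8 bears O1, N6 and C5, while C5 bears its oxygen, the nitrogen of the hydrazine end and C8.

In this class two molecules meet at the saddle point; level, geometries and harmonic frequencies: B3LYP-D3(BJ)/def2-SVP; ideal gases, 298.15 K, 1 atm each; barriers count from the separated molecules. A Gibbs free energy of activation adds to the electronic barrier the changes in zero-point energy, thermal enthalpy and, times minus the temperature, entropy. This step's barrier: 58.2 kcal/mol in electronic energy, 69.3 kcal/mol in free energy; the correction is +11.1 kcal/mol. The entropy term alone comes to +11.6 kcal/mol: at the saddle point two molecules move as one unit, and free motion has turned into vibration. In the 66 steps counted for this class the median correction is +10.5 kcal/mol, four in five from +9.5 kcal/mol to +11.4 kcal/mol; this step's correction lies inside that range. On a further step of the class add 10.5 kcal/mol to the electronic barrier and keep a margin of 1.0 kcal/mol: that held in at least four of five counted steps. Applied here the rule yields 68.7 kcal/mol, the calculation 69.3 kcal/mol; that leaves 0.6 kcal/mol, which is inside the margin.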